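`[CH:1]#[N+:2][S-:7].C[C:8](C)=[CH:3]c1c(F)c(F)c(F)c(F)c1F`

Two methyl groups sit on C8 of the alkene `C[C:8](C)=[CH:3]c1c(F)c(F)c(F)c(F)c1F`, and its doubly bonded neighbour C3 carries one hydrogen and a benzene ring with five fluorine atoms. In the partner `[CH:1]#[N+:2][S-:7]`, C1 carries one hydrogen and is triply bonded to N2; N2 bears the formal positive charge and is joined to S7, which bears the formal negative charge. The reaction as drawn is `[CH:1]#[N+:2][S-:7].C[C:8](C)=[CH:3]c1c(F)c(F)c(F)c(F)c1F>>C[C:8]1(C)[S:7][N:2]=[CH:1][C@@H:3]1c1c(F)c(F)c(F)c(F)c1F`. C1-C3 forms, and S7-C8 forms in the same step. C3-C8 drops to a single bond, and C1-N2 stands as a double bond on the product side. The product `CC1(C)SN=C[C@@H]1c1c(F)c(F)c(F)c(F)c1F` holds a ring of five atoms, with the two methyl groups on one ring carbon and the fluorinated benzene ring on its neighbour. As drawn, from left to right, this step is a 1,3-dipolar cycloaddition of a nitrile sulfide to an alkene.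

How high is the barrier of this step? From which starting point is it counted, and what becomes of the number when that starting point, the level of theory or the medium is changed? Barriers are counted from the separated molecules; unless something else is named they are given in electronic energy, in the gas phase, at ωB97M-V/def2-TZVP//B3LYP-D3(BJ)/def2-SVP. For this saddle point the calculation finds an 11.6 kcal/mol barrier in electronic energy above the separated molecules at ωB97M-V/def2-TZVP//B3LYP-D3(BJ)/def2-SVP in the gas phase.

The separated molecules are one possible zero. The complex of the two partners, the minimum at the reactant end of the path, is a second one. Counted that way, the same saddle point carries a 16.7 kcal/mol barrier in electronic energy above the complex of the two partners at ωB97M-V/def2-TZVP//B3LYP-D3(BJ)/def2-SVP in the gas phase. How far apart do the two zeros lie at the level used for the geometries? Counted from the complex of the two partners the barrier in electronic energy at B3LYP-D3(BJ)/def2-SVP in the gas phase is 7.1 kcal/mol higher than counted from the separated molecules. One caution: in a basis of this size each partner borrows the other's basis functions once the two are close, which lowers the complex and the transition state by a few kcal/mol against the separated molecules (basis-set superposition).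

The next question concerns the level of theory: what do other levels give for the same structures? The barrier in electronic energy above the separated molecules in the gas phase, always with the saddle point and the minima on both sides as optimised at B3LYP-D3(BJ)/def2-SVP, comes to 6.0 kcal/mol at B3LYP-D3(BJ)/def2-SVP, 11.2 kcal/mol at M06-2X/6-311+G(d,p), 13.1 kcal/mol at M06-2X/def2-TZVP, 8.5 kcal/mol at PBE0-D3(BJ)/def2-TZVP and 11.6 kcal/mol at ωB97M-V/def2-TZVP. Each of these levels can be set against the level that produced the geometries. Against that level, in electronic energy in the gas phase, the change from B3LYP-D3(BJ)/def2-SVP to PBE0-D3(BJ)/def2-TZVP//B3LYP-D3(BJ)/def2-SVP raises the barrier, counted from the separated molecules, by 2.5 kcal/mol. In the same comparison, in electronic energy in the gas phase, the change from B3LYP-D3(BJ)/def2-SVP to M06-2X/6-311+G(d,p)//B3LYP-D3(BJ)/def2-SVP raises the barrier, counted from the separated molecules, by 5.2 kcal/mol. Finally, in electronic energy in the gas phase, the change from B3LYP-D3(BJ)/def2-SVP to M06-2X/def2-TZVP//B3LYP-D3(BJ)/def2-SVP raises the barrier, counted from the separated molecules, by 7.1 kcal/mol.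

The medium comes last. Four continuum treatments stand beside the gas phase, and each is applied at the level of the geometries. For one solvent, going from the gas phase to a conductor-like polarizable continuum model of acetonitrile at B3LYP-D3(BJ)/def2-SVP, in electronic energy, raises the barrier, counted from the separated molecules, by 2.2 kcal/mol, and going from the gas phase to the SMD (solvation model based on density) continuum model of acetonitrile at B3LYP-D3(BJ)/def2-SVP, in electronic energy, raises the barrier, counted from the separated molecules, by 2.5 kcal/mol. For the other solvent, going from the gas phase to a conductor-like polarizable continuum model of toluene at B3LYP-D3(BJ)/def2-SVP, in electronic energy, raises the barrier, counted from the separated molecules, by 1.2 kcal/mol, and going from the gas phase to the SMD (solvation model based on density) continuum model of toluene at B3LYP-D3(BJ)/def2-SVP, in electronic energy, raises the barrier, counted from the separated molecules, by 2.0 kcal/mol.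

Where does the step lead? Two numbers describe the end of the path. The path has a reaction energy in electronic energy between the minima at the two ends of the path at B3LYP-D3(BJ)/def2-SVP in the gas phase that comes to -34.5 kcal/mol. The same path has a reaction energy in electronic energy between the minima at the two ends of the path at ωB97M-V/def2-TZVP//B3LYP-D3(BJ)/def2-SVP in the gas phase that comes to -43.1 kcal/mol.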